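`FC(F)[C:6]#[N+:9][S-:7].FC(F)(F)/[N:1]=[CH:3]/c1ccccc1`

We have two bonds to make on this board, C6-N1 and S7-C3, and here is the reaction as drawn: `FC(F)[C:6]#[N+:9][S-:7].FC(F)(F)/[N:1]=[CH:3]/c1ccccc1>>FC(F)[C:6]1=[N:9][S:7][C@@H:3](c2ccccc2)[N:1]1C(F)(F)F`. No pair of atoms comes apart outright. C6-N9 is drawn triple on the left and double on the right, and N1-C3 drops to a single bond. As drawn, from left to right, this step is a 1,3-dipolar cycloaddition of a nitrile sulfide to an imine. Partner A is `FC(F)[C:6]#[N+:9][S-:7]`, which bears C6, S7 and N9, and partner B is `FC(F)(F)/[N:1]=[CH:3]/c1ccccc1`, which bears N1 and C3. Let us read the surroundings of the reacting atoms. In partner A, C6 bears the difluoromethyl group, N9 has a formal positive charge and S7 a formal negative charge. In partner B, N1 bears the trifluoromethyl group, while C3 bears a phenyl ring and a hydrogen. The product `FC(F)C1=NS[C@@H](c2ccccc2)N1C(F)(F)F` contains a five-membered ring.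

So what do we want to know? How long are the new bonds at the saddle point, how far has each come, which partner gives electrons, what does the bending of each partner cost, and how high is the climb?

We begin with the geometry. The optimised saddle point, with a single imaginary frequency of 298i cm-1, shows lengths of 2.03 Å for C6-N1 and 2.79 Å for S7-C3 at the transition state. For comparison, the ring has C6-N1 measuring 1.42 Å at the product end of the path and S7-C3 measuring 1.88 Å. To put a figure on the progress of each bond we need a scale, and here by bond order is meant the Wiberg bond order in the IAO basis, by charge the IAO charge, at B3LYP-D3(BJ)/def2-SVP. The saddle point carries a bond order of 0.33 for C6-N1 at the transition state and a bond order of 0.24 for S7-C3. The same structure has a bond order of 2.17 for C6-N9 and a bond order of 1.52 for N1-C3. On average the two forming bonds stand at 28% of their change in bond order. Where, then, does this structure lie between the two ends? In the calculation, the saddle point is early.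

Now we turn to energies, and unless something else is named, an energy here is an electronic energy at ωB97M-V/def2-TZVP on geometries from B3LYP-D3(BJ)/def2-SVP in the gas phase, and a barrier is counted from the complex of the two partners. Which way do the electrons go? Two orbital pairings are on the board, and the gap from the HOMO of partner B to the LUMO of partner A at B3LYP-D3(BJ)/def2-SVP, 5.9 eV, is larger than the gap from the HOMO of partner A to the LUMO of partner B at B3LYP-D3(BJ)/def2-SVP, 4.4 eV. Across the two partners, the saddle point has a net charge of 0.01 e on partner A at the transition state and a net charge of -0.01 e on partner B at the transition state. What does it cost to bend each partner into shape? Here the electronic distortion energy of partner A at B3LYP-D3(BJ)/def2-SVP in the gas phase, 15.1 kcal/mol, is larger than that of partner B, 3.5 kcal/mol. Opposite that cost stands an electronic interaction energy of -22.4 kcal/mol between the two distorted partners at the transition state at B3LYP-D3(BJ)/def2-SVP in the gas phase.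

How high is the climb? The calculation gives an 11.8 kcal/mol barrier in electronic energy above the complex of the two partners at ωB97M-V/def2-TZVP//B3LYP-D3(BJ)/def2-SVP in the gas phase. As for the route from complex to ring, the path has a single stage. And where does the step end? It ends with a -34.7 kcal/mol reaction energy in electronic energy between the minima at the two ends of the path at ωB97M-V/def2-TZVP//B3LYP-D3(BJ)/def2-SVP in the gas phase.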